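How high is the barrier for this step, and how much does the number depend on the level of theory?

Start with the bonds in `[N-:6]=[N+:1]=[O:4].CC(C)/[CH:8]=[CH:9]/C>>CC(C)[C@H:8]1[N:6]=[N:1][O:4][C@@H:9]1C`. O4-C9 forms and N6-C8 forms. O4-N1 drops to a single bond. C9-C8 drops to a single bond. C8 carries the isopropyl group and C9 carries the methyl group, and the drawn product is a five-membered ring of C8, N6, N1, O4 and C9.

As drawn, from left to right, this step is a 1,3-dipolar cycloaddition of nitrous oxide to an alkene.

At the saddle point the reacting atoms form a ring of five atoms. That saddle point and the minima on both sides were optimised at B3LYP-D3(BJ)/def2-SVP, and each other level below is a single point on those geometries. Two questions are open. How high does the saddle point stand above the separated molecules, and what is the energy of the reaction? And how far does each number shift from level to level?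

Unless something else is named, barriers are counted from the separated molecules and given in electronic energy, in the gas phase, at B3LYP-D3(BJ)/def2-SVP. The calculation gives a 23.1 kcal/mol barrier at B3LYP-D3(BJ)/def2-SVP in the gas phase, in electronic energy, above the separated molecules. Alongside it stands a -10.4 kcal/mol reaction energy at B3LYP-D3(BJ)/def2-SVP in the gas phase, in electronic energy, between the separate, relaxed molecules of the two sides.

Now keep the basis set and leave the dispersion term out. On those geometries we find a 29.0 kcal/mol barrier at B3LYP/def2-SVP//B3LYP-D3(BJ)/def2-SVP in the gas phase, in electronic energy, above the separated molecules. Beside that barrier we have a -4.5 kcal/mol reaction energy at B3LYP/def2-SVP//B3LYP-D3(BJ)/def2-SVP in the gas phase, in electronic energy, between the separate, relaxed molecules of the two sides. At B3LYP-D3(BJ)/def2-SVP, in electronic energy, the D3(BJ) dispersion term lowers the barrier, counted from the separated molecules, by 5.9 kcal/mol.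

Next, put the dispersion term back and change the basis set. On the same geometries this yields a 26.5 kcal/mol barrier at B3LYP-D3(BJ)/def2-TZVP//B3LYP-D3(BJ)/def2-SVP in the gas phase, in electronic energy, above the separated molecules. With it comes a -6.3 kcal/mol reaction energy at B3LYP-D3(BJ)/def2-TZVP//B3LYP-D3(BJ)/def2-SVP in the gas phase, in electronic energy, between the separate, relaxed molecules of the two sides. Set against B3LYP-D3(BJ)/def2-SVP, B3LYP-D3(BJ)/def2-TZVP//B3LYP-D3(BJ)/def2-SVP raises the barrier, counted from the separated molecules, by 3.4 kcal/mol; both barriers are in electronic energy in the gas phase.

Two levels with other functionals remain. What do they give on the same geometries? One of them has a 31.7 kcal/mol barrier at M06-2X/def2-TZVP//B3LYP-D3(BJ)/def2-SVP in the gas phase, in electronic energy, above the separated molecules. Its counterpart for the reaction is a -13.0 kcal/mol reaction energy at M06-2X/def2-TZVP//B3LYP-D3(BJ)/def2-SVP in the gas phase, in electronic energy, between the separate, relaxed molecules of the two sides. Set against B3LYP-D3(BJ)/def2-SVP, M06-2X/def2-TZVP//B3LYP-D3(BJ)/def2-SVP raises the barrier, counted from the separated molecules, by 8.6 kcal/mol; both barriers are in electronic energy in the gas phase.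

The remaining level has a 28.1 kcal/mol barrier at ωB97X-D/6-311+G(d,p)//B3LYP-D3(BJ)/def2-SVP in the gas phase, in electronic energy, above the separated molecules. For the reaction it has a -14.0 kcal/mol reaction energy at ωB97X-D/6-311+G(d,p)//B3LYP-D3(BJ)/def2-SVP in the gas phase, in electronic energy, between the separate, relaxed molecules of the two sides. Set against B3LYP-D3(BJ)/def2-SVP, ωB97X-D/6-311+G(d,p)//B3LYP-D3(BJ)/def2-SVP raises the barrier, counted from the separated molecules, by 5.0 kcal/mol; both barriers are in electronic energy in the gas phase.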